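The drawn structures are these: `C1[CH2:1][C@H](Oc2nc([N+]([O-])=O)cn21)CN(c1ccc(cc1)OC(F)(F)F)C.c1cc2c(C([N:3](C2=O)[O:2])=O)cc1>>FC(Oc1ccc(N(C)C[C@@H]2[CH:1]Cn3c(nc(c3)[N+](=O)[O-])O2)cc1)(F)F.C1(c2c(C(=O)[N:3]1[OH:2])cccc2)=O`. On the left stands the substrate. Its ring of six atoms holds an oxygen, a nitrogen and C1, a methylene carbon bearing H1. That ring is fused to a five-membered ring with two nitrogens and a nitro group, and a side chain leads to an amine nitrogen with a methyl group and an aryl ring carrying a trifluoromethoxy group. Beside it stands the phthalimide oxyl, whose radical centre is O2, bonded to N3. On the right, C1 is the radical carbon and O2 bears the former H1. The drawn change is confined to two bonds: C1-H1 breaks and H1-O2 forms.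

In kind, the step is a hydrogen atom transfer to the phthalimide N-oxyl radical.

The forecaster saw the drawings, the changing bonds, the method and what was asked, but no number. The forecaster reasoned that an electrophilic oxygen radical would find C1 a poor partner. It reasoned that neither ring heteroatom could donate a lone pair into the developing radical. The forecaster expected the neighbouring carbons to withdraw electron density inductively. It argued that a transition state with some positive charge on carbon would suit C1 poorly. The forecaster judged the breaking bond to be about as strong as a normal secondary one, or slightly stronger, and it judged the new oxygen-hydrogen bond to be weaker. The forecaster concluded that the step should be clearly uphill. The forecaster reasoned that giving up the attraction between the partners would add to the barrier, and that the unfavourable polar effect would add further. The forecaster argued that an uphill step should have a late transition state, with H1 past the midpoint and closer to O2.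

Both energies and geometries were obtained with a neural network potential named OrbMol v2. The potential was trained to match ωB97M-V with def2-TZVPD. The electronic energies were corrected by a small network taught on like steps at the potential's target DFT level. The measure is gas-phase electronic energy, from the two partners' complex.

The calculation arrives at an activation barrier of 32.1 kcal/mol. The blind guess of 20.0 kcal/mol for the barrier lay 12.1 kcal/mol too low. The step as a whole carries a 23.9 kcal/mol reaction energy between the minima at either end, where the products lie together as one complex. Just one starting conformer and arrangement of the partners was followed.

The geometries come next. Within the oxyl partner, the optimised structures have an N3-O2 length of 1.25 Å at the reactant end of the path, N3-O2 measuring 1.33 Å at the saddle and N3-O2 measuring 1.37 Å at the product end of the path. On the carbon side, the reactant has C1-H1 measuring 1.09 Å at the reactant end, and the saddle point has C1-H1 at 1.38 Å in the transition state. The guess of 1.33 Å for C1-H1 ended up 0.05 Å too short. On the oxygen side, the product has an H1-O2 separation of 0.97 Å at the product end of the path, and the saddle point has an H1-O2 length of 1.16 Å at the transition state. The forecast of 1.21 Å for H1-O2 was 0.05 Å too long. Zero-point energy is left out of the electronic energies, and a hydrogen moves in this step.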